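We have this on the board: `CC(=O)[C@H:8]1[CH:7]=[N:3][CH2:1]1>>CC(=O)/[CH:8]=[CH:7]\[N:3]=[CH2:1]`. The reactant is a four-membered ring holding one nitrogen. An acetyl group sits on C8, and C8 also carries a hydrogen. C7 is a ring carbon with one hydrogen, double-bonded to N3, and C1 is a methylene group between N3 and C8. Comparing the two sides, we see that C8-C1 breaks. C8-C7 rises to a double bond and N3-C1 rises to a double bond, while C7-N3 drops to a single bond. The ring is gone in the product, and the acetyl group stays on C8. The step drawn here, read from left to right, is a four-electron ring opening of a 1-azetine.

Let us put our questions. How far does C8-C1 stretch on the way to the saddle point? How far have the other three bonds moved by then? Where between the two ends does that point lie? Does charge gather on either carbon of the breaking bond? How high is the climb, and where does the step end?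

Bond orders are Wiberg bond orders in the IAO basis and charges are IAO charges, at B3LYP-D3(BJ)/def2-SVP. We start with the bond that breaks: the optimised structures have C8-C1 at 1.57 Å at the reactant end of the path and C8-C1 at 2.13 Å at the transition state. The saddle point carries a single imaginary frequency of 606i cm-1. In terms of bond order, that same structure has C8-C1 with a bond order of 0.54 at the transition state, and C8-C1 has made 45% of its change in bond order. Turning to the other three, we find C8-C7 with a bond order of 1.26, N3-C1 with a bond order of 1.33 and C7-N3 with a bond order of 1.63. This is a central transition state, and the path has a single stage. The calculation describes the acetyl carbonyl group in this transition state as s-trans to the forming C8-C7 double bond.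

Now for the two carbons of the breaking bond. At the acetyl-bearing end the calculation places -0.20 e on C8 at the reactant end of the path and -0.21 e on C8 at the transition state. At the methylene end it places -0.12 e on C1 at the reactant end of the path and -0.08 e on C1 at the transition state.

Now the climb. Energies are given in electronic energy at B3LYP-D3(BJ)/def2-TZVP//B3LYP-D3(BJ)/def2-SVP in the gas phase, unless something else is named, and a barrier is counted from the minimum at the reactant end of the path. For this opening of the ring we get a 27.2 kcal/mol barrier in electronic energy above the minimum at the reactant end of the path at B3LYP-D3(BJ)/def2-TZVP//B3LYP-D3(BJ)/def2-SVP in the gas phase. A further single-point calculation on the same structures comes to a 32.0 kcal/mol barrier in electronic energy above the minimum at the reactant end of the path at M06-2X/6-311+G(d,p)//B3LYP-D3(BJ)/def2-SVP in the gas phase. What happens once a continuum surrounds the molecule? Going from the gas phase to the SMD (solvation model based on density) continuum model of acetonitrile at B3LYP-D3(BJ)/def2-SVP, in electronic energy, raises the barrier, counted from the reactant at its lowest located minimum, by 1.6 kcal/mol. And with the other continuum medium? Going from the gas phase to the SMD (solvation model based on density) continuum model of toluene at B3LYP-D3(BJ)/def2-SVP, in electronic energy, moves the barrier, counted from the reactant at its lowest located minimum, by 0.8 kcal/mol, which counts as about the same. That leaves the end of the step. The calculation closes the path with a reaction energy in electronic energy between the minima at the two ends of the path at B3LYP-D3(BJ)/def2-TZVP//B3LYP-D3(BJ)/def2-SVP in the gas phase that comes to -10.5 kcal/mol. On the same geometries the more reliable ωB97M-V/def2-TZVP gives this step a reaction energy of -3.5 kcal/mol. ωB97M-V/def2-TZVP also gives this step a barrier of 32.4 kcal/mol, though there it is not clearly the better level.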